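An ethyl group on a benzene ring catches my eye first. Across the moving bond, a pyrazole ring carries a fused ring that holds sulfur and an amide. This is `c1([C@@H]2c3[c:1]([n:3](-[c:7]4[c:8](CC)ccc[cH:5]4)[n:6]c3C)[NH:4]C(=O)[C@H](C)S2)ccc(cc1)Oc1ccccc1`, case A. Next I see a methoxymethyl group on a pyrazole ring, with a quinoline across the moving bond. This is `[cH:13]1ccc2[c:15]([c:16]1-[n:14]1[c:17](c(c[n:12]1)C(=O)N/C(=N\[H])N)[CH2:10]OC)[cH:9]ccn2`, case B.

Each moving bond joins a pyrazole nitrogen to an aromatic carbon. In each the step is a rotation around the bond that joins two aromatic rings, through the plane. I also find a ring nitrogen at one edge of each bond, on the pyrazole. What differs is the place of the fused ring: it sits on the pyrazole in case A and on the aromatic partner in case B. A neural network potential named OrbMol v2 produced both energies and geometries. Away from the bond, a phenoxyphenyl group hangs on the sulfur ring of case A, and an acylguanidine hangs on the pyrazole of case B. The molecules differ in more than the groups beside the axis.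

I take case A first, where the turning bond is N3-C7. The pyrazole has a methyl group on the carbon bonded to N6. I walk round the bond atom by atom. Of the four atoms beside the axis of case A, N6 is bare, C1 belongs to a fused ring, C5 bears a hydrogen and C8 bears a methylene carbon. I now pair the neighbours across the bond. In the flat form of case A C1 lines up with C5, and N6 with C8. The amide nitrogen bonded to C1 holds H4. Where C1 of case A passes C5, the nearest approach is H4···H5 at 2.06 Å. How far does the ring turn? The twist of one ring against the other of case A goes from about 65° in the first minimum to 3° in the transition structure and to about 65° in the second minimum. How much energy does this path cost? The scale is gas-phase electronic energy, from the starting form. I read an 8.5 kcal/mol barrier for case A on this path. One starting conformer of each molecule was followed. What about the end of the path? The second minimum of case A sits 1.2 kcal/mol above the first.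

Now I take case B, where the turning bond is N14-C16. I walk round this bond too. Of the four atoms beside the axis of case B, C17 bears a methylene carbon, N12 is bare, C15 belongs to a fused ring and C13 bears a hydrogen. Again I pair the neighbours. Going through the plane brings C17 of case B past C13 and N12 past C15. The methoxy oxygen hangs on the methylene carbon that holds H10. Where C17 of case B passes C13, H10···H13 closes to 1.77 Å at the saddle. The carbon bonded to C15 in the pyridine half holds H9. On the edge where N12 of case B faces C15, the closest contact at the transition state is N12···H9 at 2.09 Å. How far does this ring turn? In the first minimum the twist about N14-C16 of case B is about 65°, at the transition state 12°, in the second minimum about 60°. I check the bond itself as well. At the saddle point N14-C16 of case B comes to 1.44 Å; it is 1.43 Å in the first minimum and 1.43 Å in the second minimum. On this path I find a saddle point 13.9 kcal/mol above the start for case B. The end of case B lies at 0.1 kcal/mol against the start, which counts as level. The potential mimics ωB97M-V in def2-TZVPD. Both cases come from the same calculation. A single transition state was located for each molecule, and others may exist. Now I set the pair side by side. Which saddle sits lower? Case A passes over a barrier 5.4 kcal/mol lower than that of case B.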